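`C/[CH:8]=[N+:3](/C)[O-:4].CC[C:6](C)=[S:5]`

We have two bonds to make, C8-S5 and O4-C6, and the whole step stands on the board as `C/[CH:8]=[N+:3](/C)[O-:4].CC[C:6](C)=[S:5]>>CC[C@:6]1(C)[O:4][N:3](C)[C@H:8](C)[S:5]1`. The step drawn here, read from left to right, is a 1,3-dipolar cycloaddition of a nitrone to a thiocarbonyl group. Let us read the left side atom by atom. In the nitrone `C/[CH:8]=[N+:3](/C)[O-:4]`, C8 carries a methyl group and one hydrogen and is double-bonded to N3. N3 carries its own methyl group and the formal positive charge, and O4 is bonded to N3 and carries the formal negative charge. In the partner `CC[C:6](C)=[S:5]`, C6 carries a methyl group and an ethyl group and is double-bonded to S5. C8 and O4 are the two ends of the nitrone's three-atom chain. Each needs a new neighbour, and the partner offers S5 to C8 and C6 to O4.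

Now the right side, `CC[C@:6]1(C)[O:4][N:3](C)[C@H:8](C)[S:5]1`. The product holds a five-membered ring. Walking round it, we go from C6 through O4, N3, C8 and S5 back to C6. C8-N3 drops to a single bond, and S5-C6 drops to a single bond. C8 and C6 each end up as ring carbons with four neighbours.

Two conventions go on the board now. The level is B3LYP-D3(BJ)/def2-SVP in the gas phase, the energies are given in electronic energy and a barrier is counted from the complex of the two partners, unless something else is named. The bond orders are of Wiberg's kind, in the IAO basis. The path runs in one stage.

We follow that path, and we keep our eyes on two pairs of atoms. We put the pen on C8 and S5, then on O4 and C6: at 1% of the stretch of the path in which the bonds change, the electronic energy at B3LYP-D3(BJ)/def2-SVP in the gas phase is 1.4 kcal/mol above the complex of the two partners, with C8-S5 at 3.07 Å (bond order 0.04), O4-C6 at 2.59 Å (0.07).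

Where does the transition state lie? The transition state lies at 52% of the stretch of the path in which the bonds change. How far have the two forming bonds come at that saddle point? Early or late is judged here by the bond orders: on average the two forming bonds have come 37% of their way at the transition state (early under 40%, late over 60%), which makes it early; the place on the way, in per cent of the stretch, is a second measure. Its shape is exo.

How high is the barrier? The climb comes out as a barrier of 6.3 kcal/mol at B3LYP-D3(BJ)/def2-SVP in the gas phase, in electronic energy, above the complex of the two partners. Beside it we write a barrier of 8.0 kcal/mol at ωB97M-V/def2-TZVP//B3LYP-D3(BJ)/def2-SVP in the gas phase, in electronic energy, above the complex of the two partners.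

We go back to the same two pairs, C8 and S5, then O4 and C6, on the far side of the saddle point: at 75% of the stretch of the path in which the bonds change, the electronic energy at B3LYP-D3(BJ)/def2-SVP in the gas phase is 1.0 kcal/mol above the complex of the two partners, with C8-S5 at 2.30 Å (bond order 0.60), O4-C6 at 1.71 Å (0.69). At 75% of that stretch the path is not yet at its end: the energy there lies 15.1 kcal/mol above the minimum at the product end of the path. The calculation gives a reaction energy of -14.1 kcal/mol at B3LYP-D3(BJ)/def2-SVP in the gas phase, in electronic energy, between the minima at the two ends of the path.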